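`[H]/[O+:1]=[C-:9]\[CH:2](N)C(C)=O`

Two bonds carry this step: C9-H2 forms and C2-H2 breaks. In the reactant `[H]/[O+:1]=[C-:9]\[CH:2](N)C(C)=O`, H2 stands on C2, the carbon that also bears the amino group and the acetyl group. Its neighbour C9 is drawn with a negative formal charge and a double bond to O1, which is drawn with a positive formal charge and carries a hydrogen of its own. In the product `CC(=O)/[C:2](N)=[CH:9]\[OH:1]`, the former H2 stands on C9. As drawn, C9-O1 drops to a single bond, leaving a hydroxyl group on C9, and C2-C9 rises to a double bond. The formal charges are gone. The whole change reads `[H]/[O+:1]=[C-:9]\[CH:2](N)C(C)=O>>CC(=O)/[C:2](N)=[CH:9]\[OH:1]`. H2 moves between two carbons that are joined to each other, and at the saddle point the reacting atoms C2, H2 and C9 form a ring of three atoms.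

The saddle point and the minima on both sides of it were optimised at B3LYP-D3(BJ)/def2-SVP in the gas phase. Each of the other levels enters as a single point on those geometries. What remains open is put here as questions. How high is the barrier to this hydrogen shift? By how much does the number move when the level is changed while the geometries stay as they are? Nothing beyond these levels and this saddle point is at issue in what comes next.

A convention is needed at this point: barriers are counted from the minimum at the reactant end of the path; unless something else is named they are given in electronic energy, in the gas phase, at B3LYP-D3(BJ)/def2-SVP.

The shifts are taken in turn, each counted from the level of the geometries. Leaving out the dispersion term comes at the start: in electronic energy in the gas phase, the change from B3LYP-D3(BJ)/def2-SVP to B3LYP/def2-SVP//B3LYP-D3(BJ)/def2-SVP moves the barrier, counted from the minimum at the reactant end of the path, by 0.3 kcal/mol, which counts as about the same. Next comes another level, with another basis set: in electronic energy in the gas phase, the change from B3LYP-D3(BJ)/def2-SVP to M06-2X/def2-TZVP//B3LYP-D3(BJ)/def2-SVP moves the barrier, counted from the minimum at the reactant end of the path, by 0.6 kcal/mol, which counts as about the same. For the remaining level of the series, in electronic energy in the gas phase, the change from B3LYP-D3(BJ)/def2-SVP to ωB97M-V/def2-TZVP//B3LYP-D3(BJ)/def2-SVP moves the barrier, counted from the minimum at the reactant end of the path, by 1.0 kcal/mol, which counts as about the same.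

With the shifts stated, the barriers themselves can be set side by side, in the same order of levels. For the migration of H2 from C2 to C9, on the geometries optimised at B3LYP-D3(BJ)/def2-SVP, the saddle point's and those of the minima on both sides, the barrier in electronic energy above the minimum at the reactant end of the path in the gas phase comes to 25.4 kcal/mol at B3LYP-D3(BJ)/def2-SVP, 25.1 kcal/mol at B3LYP/def2-SVP, 26.1 kcal/mol at M06-2X/def2-TZVP and 26.4 kcal/mol at ωB97M-V/def2-TZVP.

The reaction energies are a separate matter, and they are taken in the same order. For the level of the geometries, the computed result is a reaction energy in electronic energy between the minima at the two ends of the path at B3LYP-D3(BJ)/def2-SVP in the gas phase that comes to -54.8 kcal/mol. The single point lacking the dispersion term yields a reaction energy in electronic energy between the minima at the two ends of the path at B3LYP/def2-SVP//B3LYP-D3(BJ)/def2-SVP in the gas phase that comes to -54.9 kcal/mol. The third level in the series returns a reaction energy in electronic energy between the minima at the two ends of the path at M06-2X/def2-TZVP//B3LYP-D3(BJ)/def2-SVP in the gas phase that comes to -51.6 kcal/mol. The series closes with a reaction energy in electronic energy between the minima at the two ends of the path at ωB97M-V/def2-TZVP//B3LYP-D3(BJ)/def2-SVP in the gas phase that comes to -49.5 kcal/mol.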